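`N#CC[C:4]1=[CH:6][CH:9]=[CH:1][C@H:7]1[SiH3:3]>>N#CC[C:4]1([SiH3:3])[CH:6]=[CH:9][CH:1]=[CH:7]1`

`F[C:4]1=[CH:6][CH:9]=[CH:1][C@H:7]1[SiH3:3]>>F[C:4]1([SiH3:3])[CH:6]=[CH:9][CH:1]=[CH:7]1`

The pair shown is made of two reactions of a single class: from left to right as drawn, a [1,5]-sigmatropic shift of a silyl group around a cyclopentadiene ring each time.

One group separates the two structures: the cyanomethyl member carries a cyanomethyl group on C4, bound through its methylene carbon, where the fluoro member carries a fluorine atom. On the left-hand side of each reaction stands a cyclopentadiene ring with the silyl group on C7 and the changed group on the neighbouring ring atom C4. On the right-hand side stands a cyclopentadiene ring in which C4 holds both the silyl group and the changed group. The right-hand side has the new bond Si3-C4, and Si3-C7 is gone. The ring double bonds differ as well: on the left-hand side they are C4-C6 and C9-C1, on the right-hand side C7-C1 and C6-C9. On both sides, then, the changed group sits directly on C4, one of the atoms whose bonds change.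

Only the medium changes; the reaction energies stay electronic and at B3LYP-D3(BJ)/def2-SVP; for both members the reaction energy is taken between the reactant and the product, each at its lowest located minimum, right-hand side less left-hand side; lower means further towards the negative; at 1.0 kcal/mol or less apart, two reaction energies are too close to call; reactants and products keep their gas-phase structures, and the solvent model is applied to these in a single-point calculation.

In the gas phase the reaction energy of the cyanomethyl member is 3.5 kcal/mol and that of the fluoro member 9.3 kcal/mol: the cyanomethyl member is lower in reaction energy by 5.8 kcal/mol.

The cyanomethyl member has a reaction energy of 3.6 kcal/mol in a conductor-like polarizable continuum model of toluene, the fluoro member one of 9.2 kcal/mol: the cyanomethyl member is lower in reaction energy by 5.6 kcal/mol.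

The difference, the fluoro member's reaction energy less the cyanomethyl member's, is itself a reaction energy: that of a formal exchange, the fluoro member's reaction run forwards and the cyanomethyl member's run backwards.

On going from the gas phase to the conductor-like model of toluene the reaction energy of the cyanomethyl member shifts by +0.1 kcal/mol, the one of the fluoro member by -0.1 kcal/mol; the difference reads +5.8 kcal/mol in the gas phase and +5.6 kcal/mol in the conductor-like model of toluene and so changes by 0.2 kcal/mol.

From 106 reactions of this class 127 pairs were formed and counted: this change of medium shifts a reaction energy by 0.1 kcal/mol and the difference within a pair by 0.2 kcal/mol, median sizes; in eight pairs out of ten the difference changes by at most 0.3 kcal/mol; ranking is possible in the gas phase for 108 pairs: in the conductor-like model of toluene the ranking comes out the same in 105, opposite in none, too close to call in 3; this pair was itself counted.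

If the pair is a new one of this class, the difference in the gas phase is kept as the estimate in the conductor-like model of toluene, with 0.3 kcal/mol either way covering eight cases out of ten; of the 108 ranked pairs the ranking survives in 105; single reaction energies are shifted no more than differences in this class: 0.1 kcal/mol against 0.2 kcal/mol in the median; what is measured is the change of medium, not the error of the continuum model.

Carried over unchanged, this pair's difference would be off by 0.2 kcal/mol, within the 0.3 kcal/mol allowed; and the cyanomethyl member keeps the lower reaction energy from the gas phase to the conductor-like model of toluene.

How often such an estimate holds was counted on some computed cases of the class; for further cases it may hold less often.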